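Question: for the fragmentation `[H]/N=[C:9](/[N:5]=[CH:2]/N)[C:7](C)=N>>[H]/N=[C-:9]/[N:5]=[C:2]=[NH2+].[H]/N=[CH:7]/C`, say which bonds change, where the transition state lies on the path, how the changing bonds stand there, and what the barrier is.

Start with the reactant as drawn, `[H]/N=[C:9](/[N:5]=[CH:2]/N)[C:7](C)=N`. C9 is an imine carbon that carries an imino nitrogen with its hydrogen, the chain nitrogen N5, and the carbon C7. C7 is itself an imine carbon and bears a methyl group. On the other side of N5 stands C2, which is doubly bonded to N5 and carries an amino group and the hydrogen H2. The reacting atoms H2, C2, N5, C9 and C7 form a ring of five atoms in the transition state.

The products are `[H]/N=[C-:9]/[N:5]=[C:2]=[NH2+]` and `[H]/N=[CH:7]/C`. In the second one C7 keeps its methyl group and its imine nitrogen and now carries the former H2. In the other fragment C9 is drawn with a negative formal charge, and the amino nitrogen on C2 is drawn with a positive one. Three bonds must change as drawn. C7-H2 forms. C9-C7 breaks. C2-H2 breaks.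

Three things are open. Where on the path does the transition state lie? How do the three bonds stand relative to one another there? How high is the barrier?

Two conventions are needed for what comes next. For the bonds, charges are IAO charges and bond orders are Wiberg bond orders in the IAO basis. For the energies, energies are given in electronic energy at B3LYP-D3(BJ)/def2-SVP in the gas phase, unless something else is named, and a barrier is counted from the minimum at the reactant end of the path.

Now follow the path from the reactant end. The thing to look at is H2 between its two carbons, and beside it the distance from C9 to C7. The calculation gives the top of the path here: at 41% of the stretch of the path in which the bonds change the electronic energy at B3LYP-D3(BJ)/def2-SVP in the gas phase is 65.1 kcal/mol above the minimum at the reactant end of the path, with C7-H2 at 1.28 Å (bond order 0.57), C9-C7 at 2.13 Å (0.32), C2-H2 at 1.52 Å (0.35). On the position of this point, the transition state lies at 41% of the stretch of the path in which the bonds change, and judged by how far the bond changes have come, the transition state is late. How do the breaking carbon-carbon bond and the two bonds to H2 compare at this point? By the computed bond orders, at the transition state, C9-C7 and C7-H2 are about equally far along, and at the transition state, C9-C7 and C2-H2 are about equally far along. As for the shape of the whole route, the path runs in one stage.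

Beyond the top, look at whether H2 still has any tie to C2 and how the two fragments stand apart. The calculation gives the following state of the molecule: at 75% of the stretch of the path in which the bonds change the electronic energy at B3LYP-D3(BJ)/def2-SVP in the gas phase is 53.4 kcal/mol above the minimum at the reactant end of the path, with C7-H2 at 1.11 Å (bond order 0.83), C9-C7 at 2.55 Å (0.05), C2-H2 at 1.84 Å (0.10).

There remains the height of the climb. The path's own top corresponds to a barrier of 65.1 kcal/mol in electronic energy above the minimum at the reactant end of the path at B3LYP-D3(BJ)/def2-SVP in the gas phase. On the same geometries the calculation gives a barrier of 72.9 kcal/mol in electronic energy above the minimum at the reactant end of the path at ωB97M-V/def2-TZVP//B3LYP-D3(BJ)/def2-SVP in the gas phase.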